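`C[c:7]1[n:1][n:3][cH:5][n:11][n:10]1.Cl[C:6]#[CH:2]`

A methyl group sits on C7 of the ring and a hydrogen on C5, the two carbons facing each other across it, while the alkyne carries chlorine on C6 and hydrogen on C2: `C[c:7]1[n:1][n:3][cH:5][n:11][n:10]1.Cl[C:6]#[CH:2]>>C[C@:7]12[N:1]=[N:3][C@H:5]([N:11]=[N:10]1)[CH:2]=[C:6]2Cl`. The step drawn here, read from left to right, is a Diels-Alder reaction of an azine with an alkyne. The left side holds two molecules. One is a six-membered ring of four nitrogens and two carbons, the nitrogens standing in two adjacent pairs. The other is a terminal alkyne of two carbons joined by a triple bond. The right side holds one molecule, a bicycle with C7 and C5 as its bridgeheads. Two bonds form: C7-C6, which joins the methyl-bearing carbon to the chlorine-bearing carbon, and C5-C2, which joins the two carbons that bear hydrogen. The drawing shows no bond gone outright, and no atom leaves. C6-C2 is triple on the left and double on the right, and N1-N3 and N10-N11 are double on the right; these three pairs bridge C7 and C5. In the product, C7 has single bonds to N1, N10 and C6 besides its methyl group, and C5 has single bonds to N3, N11 and C2 besides its hydrogen. A reaction energy is the difference between the separate, relaxed molecules of the two sides; both levels are run on one set of geometries, from B3LYP-D3(BJ)/def2-SVP; all energies are electronic energies in the gas phase. This step's reaction energy is -37.6 kcal/mol at B3LYP/def2-SVP and -45.6 kcal/mol at B3LYP-D3(BJ)/def2-SVP; that is a shift of -8.0 kcal/mol. Within the class, over 182 counted steps, shifts run from -11.0 kcal/mol to -6.9 kcal/mol in eight cases of ten, with a median of -8.8 kcal/mol; this step is among those counted and lies inside that span. As to a further step of the class, its reaction energy at B3LYP/def2-SVP less 8.8 kcal/mol stands for the one at B3LYP-D3(BJ)/def2-SVP; 2.2 kcal/mol is the margin, as far as that span reaches from the median; the margin tells how well the one level can stand in for the other in this class, not how accurate either is. This step by the rule: -37.6 kcal/mol less 8.8 kcal/mol comes to -46.4 kcal/mol, against -45.6 kcal/mol at B3LYP-D3(BJ)/def2-SVP, a gap of 0.8 kcal/mol, inside the margin; without the median shift the two values lie 8.0 kcal/mol apart.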